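How far does the barrier of this step shift between two kinds of calculation, and what do I allow for on a next step of its kind?

Start from the drawing: `C[C:1](/[CH:8]=[CH:4]/CC#N)=[N+:6]=[N-:9]>>C[C:1]1=[CH:8][C@@H:4](CC#N)[N:9]=[N:6]1`. C1 carries a methyl group and the diazo unit, in which N6 stands next to C1 with a formal positive charge and the terminal N9 has a formal negative charge. C1 is joined to C8, which bears one hydrogen and is double-bonded to C4. C4 bears one hydrogen and a cyanomethyl group.

As drawn, from left to right, this step is a 1,5-electrocyclisation of a vinyldiazo compound to a 3H-pyrazole.

C4-N9 forms, joining the terminal nitrogen to the far alkene carbon. C8-C1 rises to a double bond, while C4-C8 and C1-N6 each drop to a single bond. The product is a neutral five-membered ring of C1, C8, C4, N9 and N6, with formal charges gone from both nitrogens. C4 is now a stereocentre bearing hydrogen, the cyanomethyl group, C8 and N9.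

Electronic energies in the gas phase, barriers from the reactant at its lowest located minimum; both levels on geometries from B3LYP-D3(BJ)/def2-SVP.

From B3LYP-D3(BJ)/def2-SVP to ωB97M-V/def2-TZVP this step's barrier goes from 25.8 kcal/mol to 25.6 kcal/mol: by -0.2 kcal/mol.

In its class the 99 steps computed alike have a median move of +0.7 kcal/mol; eight of ten of those steps lie between -0.3 kcal/mol and +1.2 kcal/mol: this step lies inside that span.

Here the allowance outweighs the class's median move, +0.7 kcal/mol; the ωB97M-V/def2-TZVP barrier of a next step computed alike is estimated from its B3LYP-D3(BJ)/def2-SVP barrier by adding the class's median, and 1.0 kcal/mol is the allowance: eight of ten or more of the counted steps lay inside.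

This step's own two misses: 0.2 kcal/mol with nothing added, 0.9 kcal/mol with the median added (26.5 kcal/mol against 25.6 kcal/mol); the second is within the allowance; on this step the median added makes the miss larger, not smaller.

The 99 steps counted do not include this step.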